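Look at this drawing with me: `C[C:7]#[C:6][C@H:1](C(F)(F)F)[O:9][S:8]C>>C[C:7](=[C:6]=[CH:1]C(F)(F)F)[S@@:8](C)=[O:9]`. The forecaster thought of a ring of five atoms through O9, C1, C6, C7 and S8, in which the sulfur-oxygen bond would stay. As drawn, from left to right, this step is a [2,3]-sigmatropic rearrangement of a propargylic sulfenate to an allenyl sulfoxide. Now read the drawing yourself. C1 carries the trifluoromethyl group, O9 links C1 to S8, and C7 carries a methyl group at the far end of the triple bond. C1-O9 breaks and C7-S8 forms.

How hard should this step be? The forecaster reasoned that the shift should be easy, because the sulfur lone pair and the long sulfur-oxygen bond would tolerate such a ring and the sulfoxide would be a strong sink. It reasoned that the trifluoromethyl group on C1 would slow the cleavage of the carbon-oxygen bond and push the barrier up. The forecaster concluded that the barrier would carry both effects.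

And what of the two changing bonds at the transition state? The forecaster expected C1-O9 to have lengthened from its normal single-bond value, and it thought the forming C7-S8 would still be long, since bonds to sulfur would start to form at large separations. Where on the path should the transition state stand? The forecaster reasoned that the favourable sulfoxide would pull it early, but it argued that the small cyclic array would keep the bond breaking going. It judged that the transition state would be central.

Now to the calculation. Unless something else is named, barriers are counted from the minimum at the reactant end of the path and given in electronic energy, in the gas phase, at ωB97M-V/def2-TZVP//B3LYP-D3(BJ)/def2-SVP. How high is the climb? The calculation gives a barrier of 21.4 kcal/mol at ωB97M-V/def2-TZVP//B3LYP-D3(BJ)/def2-SVP in the gas phase, in electronic energy, above the minimum at the reactant end of the path. The blind forecast of 21.0 kcal/mol for the barrier in electronic energy above the minimum at the reactant end of the path at ωB97M-V/def2-TZVP//B3LYP-D3(BJ)/def2-SVP in the gas phase proved 0.4 kcal/mol too low, which counts as a hit. The step as a whole comes with a -2.6 kcal/mol reaction energy at ωB97M-V/def2-TZVP//B3LYP-D3(BJ)/def2-SVP in the gas phase, in electronic energy, between the minima at the two ends of the path.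

What sort of path is this? The path has a single stage, and its saddle point has a single imaginary frequency of 261i cm-1. Start with the bond that breaks: the optimised structure has C1-O9 measuring 1.43 Å at the reactant end of the path, then C1-O9 measuring 1.96 Å at the transition state. The forecast of 1.98 Å for C1-O9 proved 0.02 Å too long, which counts as a hit. Turn to the new bond, which closes with C7-S8 measuring 1.87 Å at the product end of the path, while the saddle point has C7-S8 measuring 2.37 Å at the transition state. The forecast of 2.45 Å for C7-S8 proved 0.08 Å too long, which counts as a hit.

How far have the bonds come? By bond order is meant the Wiberg bond order in the IAO basis, by charge the IAO charge, at B3LYP-D3(BJ)/def2-SVP. The saddle point carries a bond order of 0.35 for C7-S8 at the transition state and a bond order of 0.41 for C1-O9. C7-S8 has made 46% of its change in bond order, and C1-O9 has made 56% of its change in bond order. The rest of the ring answers as well: the same structure has a bond order of 1.42 for C6-C1, a bond order of 1.15 for O9-S8 and a bond order of 2.33 for C7-C6.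

What about the charges? On sulfur you find a charge of 0.35 e on S8 at the reactant end of the path, then a charge of 0.69 e on S8 at the transition state. On oxygen you find a charge of -0.51 e on O9 at the reactant end of the path, then a charge of -0.66 e on O9 at the transition state.

Now the look of the transition state as a whole. The two forming and breaking bonds have made 51% of their change in bond order on average. The blind forecast that the transition state would be central holds: this is a central transition state.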